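We start with what sits where on `C1CC1C[C:1]1(CC2CC2)[N:2]=[N:3][CH2:6][S:9]1`. C1 carries two cyclopropylmethyl groups and is bonded to N2 and S9. C6 is a methylene end, bonded to N3 and S9, with only hydrogens besides. N2 and N3 are joined by a double bond, and the sulfur bridges the two carbons. The ring of this reactant has five members: two carbons, two nitrogens and one sulfur.

Drawn in full, the step on our board is `C1CC1C[C:1]1(CC2CC2)[N:2]=[N:3][CH2:6][S:9]1>>C1CC1C[C-:1](CC1CC1)[S+:9]=[CH2:6].[N:3]#[N:2]`. The step drawn here, read from left to right, is a loss of dinitrogen from a 2,5-dihydro-1,3,4-thiadiazole to a reactive thiocarbonyl ylide, which goes on to a thiirane in the Barton-Kellogg olefination.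

Reading the two sides against each other, two bonds have to break: C6-N3 and N2-C1. C6-S9 rises to a double bond, and N2-N3 to a triple bond. The organic product carries a formal plus charge on S9 and a formal minus charge on C1. Now the open questions. Do the two breaking bonds go in one event, or does one go and leave a ring-opened species behind? How long are they at the saddle point? Where does that point lie between the two ends? How high is the climb, and where does the step end?

The optimised saddle point, with a single imaginary frequency of 360i cm-1, has C6-N3 at 2.03 Å and N2-C1 at 2.03 Å at the transition state. Those two bonds start from C6-N3 measuring 1.47 Å at the reactant end of the path and N2-C1 measuring 1.48 Å. Lengths are one measure, and bond orders are another. Here bond orders are Wiberg bond orders in the IAO basis and charges are IAO charges, at B3LYP-D3(BJ)/def2-SVP. The bond order of C6-N3 at the transition state, 0.48, and that of N2-C1, 0.44, are about the same. Counted as progress, the two breaking bonds have made 55% of their change in bond order on average at the transition state, and N2-C1 and C6-N3 are about equally far along at the transition state. This is a central transition state. Along the path N2-C1 and C6-N3 change together, and the path has a single stage.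

What of the bonds that stay in place? At the saddle point we read a bond order of 1.21 for C6-S9 at the transition state, a bond order of 2.47 for N3-N2 and a bond order of 1.16 for C1-S9.

Which charges move on the two carbons that are losing their nitrogens? The reactant has C6 with a charge of -0.26 e at the reactant end of the path and C1 with a charge of 0.04 e. The saddle point has C6 with a charge of -0.43 e at the transition state and C1 with a charge of -0.08 e.

Now we come to the height of the climb. For the energies, the setting, unless another is named: electronic energy, ωB97M-V/def2-TZVP//B3LYP-D3(BJ)/def2-SVP, the gas phase, with a barrier measured from the reactant at its lowest located minimum. The calculation places the top at a barrier of 32.6 kcal/mol at ωB97M-V/def2-TZVP//B3LYP-D3(BJ)/def2-SVP in the gas phase, in electronic energy, above the reactant at its lowest located minimum. Where does the step end, with the ylide and dinitrogen apart? The two sides differ by a reaction energy of 9.2 kcal/mol at ωB97M-V/def2-TZVP//B3LYP-D3(BJ)/def2-SVP in the gas phase, in electronic energy, between the separate, relaxed molecules of the two sides.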